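`[O:5]=[C:6]([c:3]1cc2c([nH]c1=O)c(c(OC)cc2)OCCCCC)[N:1]1[CH2:4]CCc2ccccc2[CH2:2]1`

C6-N1 is the bond you asked about, the link between carbonyl carbon C6 and amide nitrogen N1. Here is the whole molecule: `[O:5]=[C:6]([c:3]1cc2c([nH]c1=O)c(c(OC)cc2)OCCCCC)[N:1]1[CH2:4]CCc2ccccc2[CH2:2]1`. No bond forms or breaks in this motion, and start and end are drawn alike. The step is a rotation about the carbon-nitrogen bond in a tertiary amide. On the carbon side, C6 carries O5 and is bonded to C3. C3 belongs to a quinolinone ring system, with a ring carbonyl group on one side of C3 and a ring carbon bearing hydrogen on the other. The far benzene ring of that system carries a methoxy group and, on the neighbouring carbon, a pentyloxy group. On the nitrogen side, N1 carries methylene carbons C2 and C4. Both belong to an azepine ring fused to another benzene ring. C2 is bonded directly to that benzene ring, while C4 leads into a chain of methylene groups. The ring ties C2 and C4 together, and they swing around C6-N1 as a pair.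

Energies and geometries come from OrbMol v2, which is a neural network potential. The drawing leaves several questions open. Which carbon faces O5 at each end? How do C2 and C4 pass the carbonyl group? Does N1 keep its shape, and does the turning bond stretch? Does the bond to the quinolinone ring stay still? What does the whole motion cost?

Begin with the two ends. Before the turn C2 stands on the side of O5, and after the turn C4 does. Two dihedral angles follow the swing. The dihedral angle O5-C6-N1-C4 goes from about 175° before the turn to 66° at the transition state and to about 5° after the turn. Before the turn the dihedral angle O5-C6-N1-C2 is about 0°, at the saddle point -65°, after the turn about 180°. At the transition state C2 and C4 straddle the carbonyl plane and lean toward O5.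

Now look at the bonds around the axis. C6-N1 passes from 1.35 Å before the turn to 1.43 Å at the transition state and to 1.35 Å after the turn. The angle sum at N1 moves from 360° through about 340° in the transition structure to 360°. C6-O5 runs from 1.22 Å before the turn to 1.21 Å in the transition structure and to 1.22 Å after the turn. C6-C3 is 1.51 Å before the turn, 1.49 Å at the saddle and 1.51 Å after the turn. C3-C6 turns as well on the way.

That leaves the energies. Gas-phase electronic energy is meant, measured from the starting form, save where noted. The path climbs to a saddle point 19.0 kcal/mol above the start in electronic energy, and the thermal treatment gives a free energy barrier of 18.4 kcal/mol at 298 K and one atmosphere (low modes treated after Grimme). The path was followed from one initial conformer. The end lies 1.0 kcal/mol above the start in electronic energy. Just one of the two paths over the top was calculated. The ledger continues with 18.0 kcal/mol in electronic energy for the reverse step. OrbMol v2 was trained to match ωB97M-V with def2-TZVPD. The free energy of the step at 298 K comes to 0.3 kcal/mol.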